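`C=[C:8](N=C=O)[N+:4]#[C-:5]`

I start with the ring. Three atoms carry the whole change: C8, N4 and C5. At the transition state they close a ring of three atoms, and nothing outside that triangle is rewritten in the drawing.

I write down the reactant, `C=[C:8](N=C=O)[N+:4]#[C-:5]`. C8 is the inner carbon of a terminal alkene. It holds a methylene end, an isocyanate group and the isocyanide group. The isocyanide is attached through N4, which carries the formal positive charge. C5 is the terminal carbon and carries the formal negative charge.

Now the product, `C=[C:8](N=C=O)[C:5]#[N:4]`. The same two atoms, N4 and C5, are still joined by a triple bond. But C8 now holds C5, and N4 is the free end. The formal charges are gone. The alkene and the isocyanate group are drawn as they were.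

So the bookkeeping is short. C8-C5 forms. C8-N4 breaks. The two-atom unit swings round on C8 and changes its point of attachment.

My questions are these. How high is the climb? Where on the path does the transition state lie? What do the two changing bonds look like near the start of the stretch, and what do they look like beyond the top?

I need conventions before I read any value. For the energies, the level is B3LYP-D3(BJ)/def2-SVP in the gas phase and the energies are given in electronic energy, unless something else is named; a barrier is counted from the minimum at the reactant end of the path. For the bonds, the bond orders are of Wiberg's kind, in the IAO basis.

I go to the reactant end of the stretch and look at the triangle there. What I want is the distance from C8 to each of the two atoms, and the energy that goes with it. The computed path says that at 1% of the stretch of the path in which the bonds change the electronic energy at B3LYP-D3(BJ)/def2-SVP in the gas phase is 16.6 kcal/mol above the minimum at the reactant end of the path, with C8-C5 at 2.30 Å (bond order 0.05), C8-N4 at 1.43 Å (0.95).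

Next I ask about the shape of the path, whether any resting place interrupts it. In the calculation, the path runs in one stage.

Then the top. Where is it? On the computed path the transition state comes at 61% of the stretch of the path in which the bonds change. And as a verdict on its character, judged by how far the bond changes have come, the transition state is central.

Each bond has its own midpoint, and I note both. For the new bond, C8-C5 is half changed at 54% of the stretch of the path in which the bonds change. For the old one, C8-N4 is half changed at 56% of that stretch.

Now I step beyond the top and look at the same two distances again, with C5 and N4 both still near C8. There, at 75% of the stretch of the path in which the bonds change the electronic energy at B3LYP-D3(BJ)/def2-SVP in the gas phase is 36.7 kcal/mol above the minimum at the reactant end of the path, with C8-C5 at 1.59 Å (bond order 0.80), C8-N4 at 1.94 Å (0.25).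

That leaves the height. The top of this path stands as a barrier of 39.5 kcal/mol in electronic energy above the minimum at the reactant end of the path at B3LYP-D3(BJ)/def2-SVP in the gas phase. A single-point energy on the same geometries yields a barrier of 34.7 kcal/mol in electronic energy above the minimum at the reactant end of the path at ωB97M-V/def2-TZVP//B3LYP-D3(BJ)/def2-SVP in the gas phase.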